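Let us begin with what the forecaster had on the board and what it lacked. It had the structures, the list of changing bonds, the level and the medium, and it had no number of the calculation. So we put the step up as drawn: `FC=[C:6]=[O:3].O=[C:1]=[CH:7]Br>>O=[C:1]1[O:3]/[C:6](=C/F)[C@@H:7]1Br`. As drawn, from left to right, this step is a [2+2] cycloaddition of two ketenes to a 4-alkylidene beta-lactone (the diketene type). Partner A is `[O:3]=[C:6]=CF`, which bears O3 and C6, and partner B is `O=[C:1]=[CH:7]Br`, which bears C1 and C7. Reading the drawing, we see two bonds form, C7-C6 and C1-O3. The drawn product holds a four-membered ring. In it C6 stays doubly bonded to the carbon that bears fluorine, C7 carries the bromine, and C1 keeps its carbonyl oxygen.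

What would somebody make of this with no computer at hand? The forecaster reasoned that C6 should be the natural acceptor for a nucleophile and that C7 would be a soft donor. It expected C7-C6 to lead the way. The forecaster reasoned that C1-O3 would then close cheaply. It thought that C7-C6 should therefore stand short of a contact distance at the transition state, and that C1-O3 should stay long and only loosely engaged. The forecaster expected the fluorine and the bromine to ease the barrier. It reasoned that distorting two linear cumulenes should still cost energy, and it guessed a barrier from those two thoughts. The forecaster judged the transition state to be early because the ketene units should still be nearly linear there.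

Now the calculation takes over. What follows is electronic energy at ωB97M-V/def2-TZVP on geometries from B3LYP-D3(BJ)/def2-SVP in the gas phase wherever nothing else is named, with each barrier counted from the separated molecules. The path has a single stage. We locate its saddle point by a single imaginary frequency of 310i cm-1.

How high is the climb? We write down a barrier of 9.3 kcal/mol in electronic energy above the separated molecules at B3LYP-D3(BJ)/def2-SVP in the gas phase to start with. The figure we work with is a barrier of 12.3 kcal/mol in electronic energy above the separated molecules at ωB97M-V/def2-TZVP//B3LYP-D3(BJ)/def2-SVP in the gas phase. The blind forecast of 24.0 kcal/mol for the barrier in electronic energy above the separated molecules at ωB97M-V/def2-TZVP//B3LYP-D3(BJ)/def2-SVP in the gas phase was 11.7 kcal/mol too high.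

What do the two partners pay to get into shape? The electronic distortion energy of partner B at B3LYP-D3(BJ)/def2-SVP in the gas phase, 8.9 kcal/mol, is smaller than that of partner A, 17.8 kcal/mol. The calculation also finds an electronic interaction energy of -17.3 kcal/mol between the two distorted partners at the transition state at B3LYP-D3(BJ)/def2-SVP in the gas phase. And the frontier orbitals of the free partners? The gap from the HOMO of partner A to the LUMO of partner B at B3LYP-D3(BJ)/def2-SVP, 4.3 eV, and the gap from the HOMO of partner B to the LUMO of partner A at B3LYP-D3(BJ)/def2-SVP, 4.3 eV, are about the same. Over the whole step we count a reaction energy in electronic energy between the separate, relaxed molecules of the two sides at ωB97M-V/def2-TZVP//B3LYP-D3(BJ)/def2-SVP in the gas phase that comes to -41.6 kcal/mol.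

Let us take the two contacts one at a time, and put the end of the path on the board for scale. As a yardstick we note C7-C6 at 1.50 Å at the product end of the path and C1-O3 at 1.39 Å. The optimised structure then has C7-C6 at 1.81 Å at the transition state. The forecast of 1.95 Å for C7-C6 was 0.14 Å too long, which counts as a hit. On the oxygen side we mark C1-O3 at 2.61 Å. The forecast of 2.40 Å for C1-O3 was 0.21 Å too short.

One more convention is needed for the final question. By bond order is meant the Wiberg bond order in the IAO basis, by charge the IAO charge, at B3LYP-D3(BJ)/def2-SVP. Now we ask how far the bonds have travelled. The bond order of C1-O3 at the transition state, 0.09, is smaller than that of C7-C6, 0.53. For the two bonds already present in the ketenes we note a bond order of 1.30 for C7-C1 at the transition state and a bond order of 1.58 for C6-O3. C7-C6 has covered 53% of the way to its product bond order, and C1-O3 has covered 8% of the way to its product bond order. The two forming bonds have made 30% of their change in bond order on average. The blind forecast that the transition state would be early holds: the transition state is early.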